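`c1c(cc2c(c1F)c(nn2-c1ccc(cc1)C)C)-c1ccc(cc1)[C@@H]1[CH:2]C1.O(C([CH:7]=[CH2:8])=O)C`

How close do C2 and C8 come at the transition state of this step, and how high is its barrier?

The step as drawn is `c1c(cc2c(c1F)c(nn2-c1ccc(cc1)C)C)-c1ccc(cc1)[C@@H]1[CH:2]C1.O(C([CH:7]=[CH2:8])=O)C>>c1(c2c(n(-c3ccc(C)cc3)n1)cc(cc2F)-c1ccc([C@H]2C[C@@H:2]2[CH2:8][CH:7]C(OC)=O)cc1)C`. The change drawn is an addition of a carbon radical to an alkene that carries an acceptor group.

The substrate carries a three-membered carbon ring with an unpaired electron on one ring carbon. That carbon is C2. Its neighbours in the ring are a methylene carbon and a carbon that bears a benzene ring, and this benzene ring links the ring to the rest of the substrate. In the methyl acrylate, C8 is the methylene end of the alkene, and C7 bears the ester group.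

One bond forms, C2-C8, and none breaks as drawn. C8-C7 becomes single, and in the product the unpaired electron sits on C7, next to the ester group.

Two questions about geometry come next. How far apart are C2 and C8 at the transition state? And how much of the change in C8-C7 appears there?

The optimised transition state has C2-C8 measuring 2.41 Å in the transition structure, and the product has C2-C8 of length 1.52 Å at the path's end. For the alkene bond, the computed structures give C8-C7 of length 1.32 Å in the path's first minimum, a C8-C7 distance of 1.34 Å in the transition structure and a C8-C7 distance of 1.48 Å at the path's end.

What remains is the energy: how high is the barrier, and where does the step finish?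

The neural network potential OrbMol v2 gave energies and structures. For the energies, barriers count from the partners' complex, as gas-phase electronic energy. The calculation returns a barrier of 7.0 kcal/mol. For the whole step, it gives a reaction energy of -34.0 kcal/mol between the two end minima. The start is one located arrangement of the partners, in one conformer, which need not be the lowest. The potential approximates ωB97M-V in def2-TZVPD.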